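`CC(C)(C)[C:3]1=[CH:9][C@H:2]2O[C@@H:8]1[CH:6]=[CH:4]2>>CC(C)(C)[C:3]#[CH:9].o1[cH:2][cH:4][cH:6][cH:8]1`

`F[C:3]1=[CH:9][C@H:2]2O[C@@H:8]1[CH:6]=[CH:4]2>>F[C:3]#[CH:9].o1[cH:2][cH:4][cH:6][cH:8]1`

As drawn, from left to right, either reaction is a retro-Diels-Alder loss of an alkyne from a 7-oxanorbornadiene to a furan.

Both reactions start from the same bicyclic frame. Six carbons form a ring, running C2, C9, C3, C8, C6, C4 and back to C2, and one oxygen bridges C2 and C8, the two bridgehead carbons, each of which carries one hydrogen. The ring has two double bonds, C3-C9 and C4-C6. Both reactions take this frame apart in the same way. C2-C9 and C8-C3 break, and no bond forms between atoms that were apart. C3-C9 becomes the triple bond of the alkyne. C2-C4 and C6-C8 rise to double bonds, and C4-C6 drops to a single bond, which leaves the oxygen with C2, C4, C6 and C8 in a five-membered ring. That ring is furan, the same product in both reactions. One group is changed. The tert-butyl member carries a tert-butyl group on C3, and the fluoro member carries a fluorine there. The group sits directly on a reacting atom: C3 gives up a bond in the reaction and ends up as one end of the alkyne. C9, the other end, carries a hydrogen in both members. The tert-butyl member gives the alkyne with the tert-butyl group on C3, and the fluoro member gives the alkyne with the fluorine on C3.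

Every barrier below is an electronic energy at B3LYP-D3(BJ)/def2-SVP; each structure is the one optimised in the gas phase, and the solvent model is laid on it by a single point; a gap is called only where it is larger than 1.0 kcal/mol; the two barriers have one kind of zero: the reactant at its lowest located minimum. The barriers in the gas phase are 36.0 kcal/mol for the tert-butyl member and 43.5 kcal/mol for the fluoro member; the gap is 7.5 kcal/mol, and the lower barrier is the tert-butyl member's. In a conductor-like polarizable continuum model of toluene the barrier is 36.3 kcal/mol for the tert-butyl member and 43.7 kcal/mol for the fluoro member: the tert-butyl member has the lower one, by 7.4 kcal/mol. With the change of medium the tert-butyl member's barrier moves by +0.3 kcal/mol and the fluoro member's by +0.2 kcal/mol; with its sign, as the fluoro member's barrier less the tert-butyl member's, the gap reads +7.5 kcal/mol and then +7.4 kcal/mol: a move of 0.1 kcal/mol. Across 202 counted pairs of 157 reactions in this class, the sizes of the moves have these medians: 0.1 kcal/mol for a barrier, 0.1 kcal/mol for a gap; for eight of ten gaps the move is 0.2 kcal/mol or less; the order that is called in the gas phase, in 95 pairs, stands in the conductor-like model of toluene in 93, is turned round in none and is too close to call in 2; this pair is among those counted. Should a further pair of this class come up, the gap in the gas phase stands for the gap in the conductor-like model of toluene, give or take 0.2 kcal/mol in eight cases of ten; against a gap's 0.1 kcal/mol, a barrier's own median move is 0.1 kcal/mol: no more; none of these numbers says how accurate the continuum model is. This pair's own move of the gap, 0.1 kcal/mol, lies within the 0.2 kcal/mol of eight in ten; the order of the two holds, with the tert-butyl member the lower in the gas phase as in the conductor-like model of toluene.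

How often such an estimate holds was counted on some computed cases of the class; for further cases it may hold less often.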